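What happens to the atoms of this silyl amide during the step, and what barrier does the step have?

Begin with the groups drawn around the reacting atoms in `CC(=O)c1ccc([C:5](=[O:4])[N:3](C)[SiH3:9])cc1>>CC(=O)c1ccc(/[C:5]([O:4][SiH3:9])=[N:3]\C)cc1`. The reactant is the amide `CC(=O)c1ccc([C:5](=[O:4])[N:3](C)[SiH3:9])cc1`. N3 carries three groups: a methyl group, the silyl group with its silicon atom Si9, and the carbonyl carbon C5. Si9 bears three hydrogens, and N3 is its one further neighbour. C5 is doubly bonded to O4 and singly bonded to N3, and its third neighbour is a carbon of a benzene ring. O4 is bonded to C5 alone, so it carries no further group in the reactant. The benzene ring has six carbons and two substituents opposite each other: the amide group and an acetyl group. The acetyl group is drawn alike on both sides of the reaction, and the ring is too.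

As drawn, from left to right, this step is a 1,3-shift of a silyl group from nitrogen to oxygen.

Now take the bonds between the labelled atoms. Si9-N3 breaks and Si9-O4 forms. N3-C5 rises to a double bond, and C5-O4 drops to a single bond. What is new in the product `C/[N:3]=[C:5](/[O:4][SiH3:9])c1ccc(C(C)=O)cc1` is the silicon-oxygen bond on O4 and the carbon-nitrogen double bond at C5. N3 now bears the methyl group and C5, with silicon gone from it. The methyl group stays on N3 and the benzene ring stays on C5 throughout, and neither of these two bonds appears among those that change.

Electronic energies in the gas phase, barriers from the reactant at its lowest located minimum; both levels on geometries from B3LYP-D3(BJ)/def2-SVP.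

11.1 kcal/mol at M06-2X/def2-TZVP, 10.3 kcal/mol at ωB97M-V/def2-TZVP: this step's barrier moves by -0.8 kcal/mol between the two.

Of its class 92 steps are computed alike: for them that move has a median of -1.3 kcal/mol, and eight of ten lie between -1.7 kcal/mol and -0.8 kcal/mol: this step lies at the upper edge of that span.

In eight of ten or more of these steps the class's median, added to the barrier at M06-2X/def2-TZVP, gave the barrier at ωB97M-V/def2-TZVP to within 0.5 kcal/mol: on a next step of the class computed alike allow for that much.

For this step the sum is 9.8 kcal/mol and the barrier at ωB97M-V/def2-TZVP 10.3 kcal/mol: 0.5 kcal/mol apart, within the allowance; without the median added the miss is 0.8 kcal/mol; this step is one of the 92 steps counted.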